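Bonds to make and break in `C=C[N:5]=[N+:7]=[N-:3].C[C:2](C(=O)C(F)(F)F)=[CH2:4]>>C=C[N:5]1[N:7]=[N:3][CH2:4][C@:2]1(C)C(=O)C(F)(F)F`: N5-C2 forms, N3-C4 forms, N5-N7 drops to a single bond and C2-C4 drops to a single bond, while no bond is lost outright. One molecule is vinyl azide, an open chain of three nitrogens. N5 carries the vinyl group, N7 in the middle has the formal positive charge, and terminal N3 has the formal negative charge and carries nothing else. The other molecule is a ketone with an alkene on its carbonyl carbon. C4 of that alkene is an unsubstituted methylene end, and C2 bears a methyl group and the carbonyl group, whose carbon in turn bears a trifluoromethyl group. The transition state is s-trans: the carbonyl oxygen sits on the side of its bond to C2 away from the double bond C2-C4. New in the product is a ring of five atoms, three nitrogens and two carbons. In that ring C2 has four carbon or nitrogen neighbours and no hydrogen, C4 is a methylene group, and the formal charges on N7 and N3 are gone.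

31 reactions that we have computed ourselves make up a card (a summary in numbers, counted over reactions of one class) of this reaction's class: each is, as drawn, a 1,3-dipolar cycloaddition of an azide to an alkene; without exception they pair an azide with 1,1-dicyanoethene or a 1,1-disubstituted alkene; for each the path counted is the one that bonds the substituted carbon of the alkene to the substituted nitrogen of the azide. Measured from the separated molecules, every barrier here is an electronic energy at ωB97M-V/def2-TZVP//B3LYP-D3(BJ)/def2-SVP in the gas phase. 17.8 kcal/mol is the card's median barrier, and 16.0 kcal/mol to 20.4 kcal/mol holds eight of ten of its barriers. On its own members, one left out at a time, the card's estimate errs by 1.3 kcal/mol on the mean and stays within two kcal/mol for 77% of them. Without this reaction in the count the card's median, its estimate, is 17.7 kcal/mol. This reaction's own calculation finds a barrier of 18.0 kcal/mol. This barrier lies inside the span in which eight of ten of the card's barriers lie. The estimate missed by 0.3 kcal/mol, too low; that is smaller than the card's mean error of 1.3 kcal/mol. At the saddle point, the card has N5-C2 between 2.17 Å and 2.32 Å in eight of ten reactions and estimates 2.21 Å; calculated: 2.20 Å; the card has N3-C4 between 1.88 Å and 2.10 Å in eight of ten reactions and estimates 2.02 Å; calculated: 1.98 Å. Of the two forming bonds, estimate and calculation have the same one as the longer: N5-C2.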